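Put yourselves where the forecaster stood. It had the two structures, the bonds that change, the level, the medium and the question, and it had no number of the calculation at all. You start where it started, with the drawing: `C[CH:7]=[N+:6]=[N-:8].CN(C)[C:3]#[C:4]C>>CN(C)[C:3]1=[C:4](C)[N:8]=[N:6][C@@H:7]1C`.

The step drawn here, read from left to right, is a 1,3-dipolar cycloaddition of a diazo compound to an alkyne. Partner A is `C[CH:7]=[N+:6]=[N-:8]`, which bears N6, C7 and N8, and partner B is `C[C:4]#[C:3]N(C)C`, which bears C3 and C4.

Read the drawing with me. Partner A has C7, N6 and N8 in a row, with a methyl group on C7. Partner B has a triple bond between C3 and C4, with a dimethylamino group on C3 and a methyl group on C4. The new bonds are C7-C3 and N8-C4. In the product the ring counts five atoms: C3, C4, N8, N6 and C7.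

What would you make of this with no computer at hand? The forecaster reasoned that the dimethylamino group would polarise the alkyne. It expected C3 to be the electrophilic end and C4 the nucleophilic one. In the dipole it expected C7 to be the nucleophilic end and N8 the electrophilic one. The forecaster concluded that C7 reaching for C3 would be the charge-matched interaction. It expected C7-C3 to be short at the transition state, and it expected N8-C4 to be long.

And the height of the climb? The forecaster argued that diazo compounds would rank among the most reactive dipoles. It mistakenly thought partner B an excellent match for such a dipole: partner B is electron-rich, and simple diazoalkanes prefer electron-poor partners. The forecaster expected a low barrier. What of the look of the transition state? A low barrier and a strongly exothermic ring closure should give an early transition state.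

Now for the calculation. It locates a saddle point with a single imaginary frequency of 450i cm-1. Along the path the bonds change in one stage.

Take the carbon-carbon contact first. The optimised structure has C7-C3 at 2.34 Å at the transition state. The forecast of 2.15 Å for C7-C3 turned out 0.19 Å too short. Next comes C7-C3 at 1.51 Å at the product end of the path.

And the carbon-nitrogen contact? The calculation has N8-C4 at 2.28 Å at the transition state. The forecast of 2.65 Å for N8-C4 turned out 0.37 Å too long. Then comes N8-C4 at 1.42 Å at the product end of the path.

How does the imaginary mode share out its motion? Of the stretching of the two forming bonds in the imaginary mode, C7-C3 makes up 58%. Of the stretching of the two forming bonds in the imaginary mode, N8-C4 makes up 42%.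

Now turn from lengths to bond orders and charges. The charges are IAO charges and the bond orders are of Wiberg's kind, in the IAO basis, at B3LYP-D3(BJ)/def2-SVP. The bond order of C7-C3 at the transition state, 0.27, and that of N8-C4, 0.25, are about the same. Among the bonds already present in the partners, the computed structure has C3-C4 with a bond order of 2.38 at the transition state, C7-N6 with a bond order of 1.31 and N6-N8 with a bond order of 2.27.

How far have the two new bonds come along the path? C7-C3 has made 27% of its change in bond order, and N8-C4 has made 22% of its change in bond order. Put as one figure, the two forming bonds have made 25% of their change in bond order on average. The same structure comes with a synchronicity of 0.91 at the transition state. The blind forecast that the transition state would be early holds: this is an early transition state.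

What has moved between the partners by this point? Partner A has given up 0.07 e of charge at the transition state, and partner B has taken up 0.07 e of charge at the transition state. Look at one atom of the dipole as well: the calculation has a charge of -0.24 e on C7 at the reactant end of the path, and then a charge of -0.15 e on C7 at the transition state.

That leaves the energies. Unless something else is named, barriers are counted from the complex of the two partners and given in electronic energy, in the gas phase, at ωB97M-V/def2-TZVP//B3LYP-D3(BJ)/def2-SVP. Where does the path end up? The two minima are separated by a -58.2 kcal/mol reaction energy at ωB97M-V/def2-TZVP//B3LYP-D3(BJ)/def2-SVP in the gas phase, in electronic energy, between the minima at the two ends of the path.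

Does a surrounding medium change the climb? Take a polar one and an apolar one. The barrier, counted from the complex of the two partners, moves by 0.3 kcal/mol on the way from the gas phase into the SMD (solvation model based on density) continuum model of acetonitrile, at B3LYP-D3(BJ)/def2-SVP, in electronic energy: the two values count as about the same. The barrier, counted from the complex of the two partners, moves by 0.4 kcal/mol on the way from the gas phase into the SMD (solvation model based on density) continuum model of toluene, at B3LYP-D3(BJ)/def2-SVP, in electronic energy: the two values count as about the same.

So how high is the climb? One set of structures, the saddle point and the minima on both sides as optimised at B3LYP-D3(BJ)/def2-SVP, gives a barrier in electronic energy above the complex of the two partners in the gas phase of 22.5 kcal/mol at B3LYP-D3(BJ)/def2-SVP, 21.9 kcal/mol at PBE0-D3(BJ)/def2-SVP, 25.5 kcal/mol at ωB97X-D/6-311+G(d,p), 25.3 kcal/mol at ωB97X-D/def2-SVP and 24.3 kcal/mol at ωB97M-V/def2-TZVP. The blind forecast of 11.0 kcal/mol for the barrier in electronic energy above the complex of the two partners at ωB97M-V/def2-TZVP//B3LYP-D3(BJ)/def2-SVP in the gas phase turned out 13.3 kcal/mol too low.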